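`COC(=O)C[N:7]=[N+:3]=[N-:1].C[C:9](CO)=[CH2:6]`

Read from the drawing, a methylene carrying an ester group sits next to N7, and a methyl group and a hydroxymethyl group sit on C9: `COC(=O)C[N:7]=[N+:3]=[N-:1].C[C:9](CO)=[CH2:6]>>COC(=O)C[N:7]1[N:3]=[N:1][CH2:6][C@:9]1(C)CO`.

The step drawn here, read from left to right, is a 1,3-dipolar cycloaddition of an azide to an alkene.

Which molecule brings which atoms? The azide is a methyl ester whose methylene carbon holds the chain N7, N3, N1. N7 is the chain atom tied to that carbon, and N1 is the open end of the chain. The alkene brings the double bond between C9 and C6. C6 is a methylene end with two hydrogens, and C9 holds both substituents.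

Which bonds change? Two bonds form, N7-C9 and N1-C6. N7 meets the substituted alkene carbon, and N1 meets the methylene end. N7-N3 drops to a single bond, and C9-C6 drops to a single bond.

What does the product hold? It is a ring of N7, N3, N1, C6 and C9. C9 now bears four different partners, namely N7, C6, the methyl group and the hydroxymethyl group, and it is drawn with one configuration.

The barriers told here are electronic energies, all at B3LYP-D3(BJ)/def2-SVP; the zero of every barrier is the separated molecules; no structure was relaxed in a solvent model: each such model acts on the gas-phase geometries as they are.

The barrier of this step is 8.8 kcal/mol in a conductor-like polarizable continuum model of acetonitrile, 7.3 kcal/mol in the SMD (solvation model based on density) continuum model of acetonitrile; the shift with the change of model is -1.5 kcal/mol.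

Across the 647 steps counted in this class, the barrier shifts by a median of -1.4 kcal/mol, in eight of ten steps by -1.7 kcal/mol to -1.0 kcal/mol; this step belongs to those counted and lies within that span.

If a further step of this class is in question, the barrier in the conductor-like model of acetonitrile less 1.4 kcal/mol serves as the estimate of the one in the SMD model of acetonitrile, plus or minus 0.4 kcal/mol (so far does the span reach from its median); no error of a continuum model is in that margin, only the spread of the shift.

This step's barrier by the rule is 8.8 kcal/mol less 1.4 kcal/mol, which is 7.4 kcal/mol; the calculation in the SMD model of acetonitrile gives 7.3 kcal/mol, so that 0.1 kcal/mol lies between the two, inside the margin; without the 1.4 kcal/mol of the rule the gap is 1.5 kcal/mol. On the same geometries the more reliable ωB97M-V/def2-TZVP puts this step's gas-phase barrier 8.5 kcal/mol higher than B3LYP-D3(BJ)/def2-SVP does.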